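`C/[C:8](N)=[N:9]\[NH:1][C:7](=O)O`

What happens to the atoms in this step, and how far does its barrier depend on the kind of calculation behind it?

Let us begin with the groups around the reacting atoms. C8 carries a methyl group and an amino group, and a double bond joins it to N9. N9 bears no hydrogen; its one further neighbour is N1. N1 carries one hydrogen and a carboxyl group, whose carbon is C7, and C7 bears a carbonyl oxygen and a hydroxyl group. Here is the step as drawn: `C/[C:8](N)=[N:9]\[NH:1][C:7](=O)O>>C[C@:8]1(N)[N:9]([C:7](=O)O)[NH:1]1`. Neither side bears a formal charge, and both sides hold the same atoms, so reactant and product are isomers and one molecule rearranges with no partner.

Steps of two public data sets, computed anew, with the same pattern of forming, breaking and order-changing bonds between the same elements make up its class.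

Now take the changes one at a time. Two bonds form, one bond breaks, and one bond drops in order. N1-C7 breaks, which parts the carboxyl group from the nitrogen that carries it in the reactant. C7-N9 forms, which places that group on the neighbouring nitrogen. N1-C8 forms, and this links N1 to the carbon at the other end of the double bond. C8-N9 drops to a single bond. The nitrogen-nitrogen bond stays in place through the whole step. At the saddle point between the two structures, the reacting atoms form a ring of four atoms.

What is new in the product, `C[C@@:8]1(N)[NH:1][N:9]1[C:7](=O)O`, is a three-membered ring of C8, N9 and N1, with single bonds all round. C8 now bears the methyl and amino groups as well as its two ring bonds, N9 bears the carboxyl group, and N1 bears its hydrogen.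

Gas phase, electronic energies, barriers from the minimum at the reactant end of the path; the geometries come from B3LYP-D3(BJ)/def2-SVP. The barrier of this step: 72.1 kcal/mol at M06-2X/def2-TZVP; 72.6 kcal/mol at ωB97M-V/def2-TZVP; the move, +0.5 kcal/mol. The 101 steps of its class computed alike show -0.8 kcal/mol in the median for that change, eight of ten between -1.9 kcal/mol and +0.4 kcal/mol: this step lies over the upper end of that span. The barrier at M06-2X/def2-TZVP with the class's median added came within 1.2 kcal/mol of the barrier at ωB97M-V/def2-TZVP in eight of ten or more of these steps: allow for as much on a next step of the class. This step's own sum, 71.3 kcal/mol, misses its barrier at ωB97M-V/def2-TZVP by 1.3 kcal/mol: more than the allowance; without the median added the miss is 0.5 kcal/mol; this step is itself among the 101 steps counted.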